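What sits on the atoms that react in `C[C:2]#[N+:1][N-:6]/[C:3](C)=[N:8]/c1cc(F)cc(F)c1>>C[c:2]1[n:1][n:6][c:3](C)[n:8]1-c1cc(F)cc(F)c1`? C2 carries a methyl group. C3 carries a methyl group as well, and N8 carries a phenyl ring with a fluorine atom at each of the two positions meta to N8.

As drawn, from left to right, this step is a ring closure of an N-imidoyl nitrile imine to a 4H-1,2,4-triazole.

How is the reactant built? Its reacting atoms form an open chain of five: C2, N1, N6, C3, N8. C2 is joined to N1 by a triple bond. N1 bears the formal positive charge, and its neighbour N6 bears the formal negative charge. N6 is joined to C3 by a single bond, and C3 is joined to N8 by a double bond. C2 and N8 stand at the two ends of the chain, with no bond between them.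

Which bond has to form? C2-N8 forms, and this new bond joins the two ends of the chain.

What becomes of the bonds along the chain? N6-C3 rises to a double bond. C3-N8 drops to a single bond. C2-N1 drops from a triple bond to a double bond.

What is new in the product? `C[c:2]1[n:1][n:6][c:3](C)[n:8]1-c1cc(F)cc(F)c1` has a five-membered ring of two carbon atoms and three nitrogen atoms, and it bears no formal charges. N8 now bears C2, C3 and the difluorophenyl ring.

Both barriers count from the reactant at its lowest located minimum, at B3LYP-D3(BJ)/def2-SVP, with geometries and harmonic frequencies of that level, as an ideal gas at 298.15 K and 1 atm; in this class one molecule passes through the saddle point. The Gibbs free energy of activation is the electronic barrier plus the changes in zero-point energy and thermal enthalpy, plus the entropy term, which is minus the temperature times the change in entropy. +0.5 kcal/mol: that is the correction of this step, whose barrier is 5.4 kcal/mol in electronic energy and 5.9 kcal/mol in free energy. One molecule keeps its translation and nearly all its rotation: the entropy term alone comes to +1.5 kcal/mol. In the 33 steps counted for this class the median correction is +0.7 kcal/mol, four in five from +0.4 kcal/mol to +1.2 kcal/mol; this step's correction lies inside that range. To estimate a further step of this class, add 0.7 kcal/mol to its electronic barrier and expect to be within 0.5 kcal/mol, as for at least four in five counted steps. The rule's answer for this step is 6.1 kcal/mol, the calculated barrier 5.9 kcal/mol; they part by 0.2 kcal/mol: inside the margin.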